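On seeing `c1(Br)ccc(c(c1)/C=C/[C@H]1CCC[N:4](C1)CCC[CH2:7][Br:8])Cl>>c1cc(Br)cc(/C=C/[C@H]2CCC[N+:4]3(C2)CCC[CH2:7]3)c1Cl.[Br-:8]`, the forecaster thought that the lone pair of N4 should attack C7 from the back side and expel bromide. What happens here is a ring closure in which an amine expels bromide from its own chain. Two bonds change: N4-C7 forms and C7-Br8 breaks. The reactant carries a chain of four carbons on N4, with Br8 on its terminal carbon C7. In the product N4 bears a positive charge, and Br8 stands apart as bromide.

How high should the barrier be? The forecaster reasoned that two neutral atoms would turn into a separated cation and anion in the gas phase, and it judged that charge separation costly. It thought bromide a good leaving group, and it argued that the nearby ammonium centre would hold the bromide electrostatically. Closing a five-membered ring should freeze only a few rotors, so the free energy barrier should lie only a little above the electronic one. The tether would prevent a perfectly linear arrangement of nitrogen, carbon and bromine, and that should add a small penalty. The nitrogen should be a fairly strong nucleophile, though its ring substituents might hinder it somewhat.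

What should the two changing bonds look like? The forecaster expected a late transition state in the gas phase, with the carbon-bromine bond stretched and the new nitrogen-carbon bond fairly well formed. It reasoned from a normal carbon-bromine bond and from the final nitrogen-carbon length to a figure for each.

What has to be known now is what the calculation supplies. The neural network potential OrbMol v2 supplied energies and coordinates. The measure is gas-phase free energy (298 K, 1 atm, Grimme's treatment of low modes), from the minimum on the reactant side.

What is the barrier? The computation gives a barrier that comes to 24.9 kcal/mol. The blind forecast of 24.0 kcal/mol for the barrier was 0.9 kcal/mol too low. And what separates the two sides in energy? Next comes a 4.4 kcal/mol reaction energy between the two end minima, the products lying together as an ion pair. One starting conformer underlies the barrier.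

How far have the two bonds changed at the saddle point? GFN2-xTB gave the Wiberg bond orders. The saddle point shows an N4-C7 bond order of 0.36 in the transition structure and a C7-Br8 bond order of 0.53.

Bond orders leave the lengths open, so each bond needs its own check. What of C7-Br8? The reactant has C7-Br8 measuring 1.95 Å at the start of the path. The computed saddle point shows C7-Br8 measuring 2.51 Å at the transition state. The guess of 2.60 Å for C7-Br8 was 0.09 Å too long.

The same question stands for N4-C7. The product has an N4-C7 length of 1.52 Å at the product end. The computed saddle point has N4-C7 at 1.99 Å in the transition state. The guess of 2.05 Å for N4-C7 lay 0.06 Å too long. The potential was fitted to ωB97M-V/def2-TZVPD. The reaction energy is uphill only because nothing solvates the ions in the gas phase: in a polar solvent such a ring closure runs downhill, to the ammonium salt.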